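Which bonds change in this step, and what sits at the reacting atoms? Let us read it patiently off the drawing. In `C[C:2]#[C:3]C`, each of the two carbons of the triple bond, C2 and C3, carries one methyl group. In `Cl[B:9](Cl)[Cl:5]`, B9 carries three chlorine atoms, one of which is Cl5. The product is drawn as `C/[C:2](=[C:3](\C)[Cl:5])[B:9](Cl)Cl`. As drawn, from left to right, this step is a haloboration of an alkyne, boron and the halogen adding to one side over four centres. C2-B9 forms, joining one alkyne carbon to boron. Cl5 passes from B9 to C3: B9-Cl5 breaks and C3-Cl5 forms. C2-C3 drops from a triple to a double bond. In the product, C2 is bonded to a dichloroboryl group and C3 to a chlorine atom, with the two methyl groups drawn on the same side of the double bond. Every barrier is taken from the separated molecules; every barrier here is an electronic energy at B3LYP-D3(BJ)/def2-SVP; a solvent model enters by single points alone, on the geometries optimised in the gas phase. The barrier of this step is 8.2 kcal/mol in the gas phase, 5.4 kcal/mol in a conductor-like polarizable continuum model of toluene; that makes a shift of -2.8 kcal/mol. Looking at all 87 counted steps of this class, the same change of medium shifts the barrier by -1.9 kcal/mol in the median, and by -3.0 kcal/mol to -0.9 kcal/mol in eight of ten; this step is one of the counted; it lies within that span. Should a further step of the class come up, its barrier in the gas phase less 1.9 kcal/mol stands for the one in the conductor-like model of toluene, plus or minus 1.1 kcal/mol, the farthest that the span runs from its median; the margin tells how well the one medium's barrier can stand in for the other's, nothing on the continuum model's accuracy; at 1.1 kcal/mol the margin is over half of the median's 1.9 kcal/mol: the rule says which way the barrier shifts rather than how far. Carried out on this step, the rule gives 8.2 kcal/mol less 1.9 kcal/mol, that is 6.3 kcal/mol; computed in the conductor-like model of toluene, the barrier is 5.4 kcal/mol, and that leaves 0.9 kcal/mol, inside the margin; with nothing taken off the gap would be 2.8 kcal/mol.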